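`C[N+:8](C)([O-:3])[CH2:6][C:5]#[C:2]c1ccc(C#N)cc1>>C[N:8](C)[O:3][C:2](c1ccc(C#N)cc1)=[C:5]=[CH2:6]`

`Cc1ccc([C:2]#[C:5][CH2:6][N+:8](C)(C)[O-:3])cc1>>Cc1ccc([C:2](=[C:5]=[CH2:6])[O:3][N:8](C)C)cc1`

As drawn, from left to right, either reaction is a [2,3] shift of propargylamine N-oxides to O-allenyl hydroxylamines.

The reacting framework is the same in the 4-cyanophenyl member and the 4-methylphenyl member. Each reactant is an amine oxide: N8 bears two methyl groups, the oxygen O3 and the methylene carbon C6, with a formal positive charge on N8 and a formal negative charge on O3. C6 is joined to C5, and C5 is triply bonded to C2, which bears the aryl ring. The same changes are drawn in both reactions. C2-O3 forms, and C6-N8 breaks. C2-C5 drops to a double bond, and C5-C6 rises to a double bond. The nitrogen-oxygen bond stands on both sides of the arrow. The one change from member to member lies in the aryl group on C2, an atom that gains a bond: this group is 4-cyanophenyl in one reaction and 4-methylphenyl in the other. Within it, the cyano or methyl substituent stands on the ring carbon opposite the one bonded to C2, and neither substituent is attached to a reacting atom. Each product is an O-allenyl hydroxylamine: C6 is a terminal methylene, C5 is the central allene carbon, and C2 carries the aryl ring and O3, which is joined to N8 with its two methyl groups. Neither product bears a formal charge.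

A barrier means, for both members, the height above the reactant at its lowest located minimum; the kind of energy and the level stay the same throughout: electronic energy, at B3LYP-D3(BJ)/def2-SVP; a gap is called only where it is larger than 1.0 kcal/mol; the geometries come from the gas phase for both media. In the gas phase the calculation gives 11.2 kcal/mol for the 4-cyanophenyl member and 13.5 kcal/mol for the 4-methylphenyl member; between the two lies a gap of 2.3 kcal/mol, the 4-cyanophenyl member being the lower. In a conductor-like polarizable continuum model of acetonitrile the barrier is 15.6 kcal/mol for the 4-cyanophenyl member and 17.6 kcal/mol for the 4-methylphenyl member: the 4-cyanophenyl member has the lower barrier, by 2.0 kcal/mol. The 4-cyanophenyl member's barrier moves by +4.4 kcal/mol from the gas phase to the conductor-like model of acetonitrile, the 4-methylphenyl member's by +4.1 kcal/mol; the gap, the 4-methylphenyl member's barrier less the 4-cyanophenyl member's, goes from +2.3 kcal/mol to +2.0 kcal/mol: a move of 0.3 kcal/mol. With 46 pairs of 36 reactions of this class counted, by size, the median move is 2.7 kcal/mol for a barrier and 0.4 kcal/mol for a gap, and eight gaps of ten move by 0.7 kcal/mol or less; where the gap is called in the gas phase, in 18 pairs, the order holds in the conductor-like model of acetonitrile in 14, turns in none and is too close to call in 4; the class's count takes in this pair too. As for a further pair of this class, what the gap is in the gas phase serves as the estimate in the conductor-like model of acetonitrile, and eight of ten stay within 0.7 kcal/mol of that; a single barrier is another matter: its median move, 2.7 kcal/mol, is at least twice the gap's, 0.4 kcal/mol; these numbers are on the change of medium alone, not on how true the continuum model is. With 0.3 kcal/mol, the move of this pair's gap lies within the allowance of 0.7 kcal/mol; the order of the two holds, with the 4-cyanophenyl member the lower in the gas phase as in the conductor-like model of acetonitrile.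

How often such an estimate holds was counted on some computed cases of the class; for further cases it may hold less often.

Outside that comparison, on the same geometries, the more reliable ωB97M-V/def2-TZVP gives gas-phase barriers of 20.0 kcal/mol for the 4-cyanophenyl member and 23.5 kcal/mol for the 4-methylphenyl member.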